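`CC(=O)[C:3]#[N+:5][O-:9].C1COC([C:1]#[N:8])O1`

Two bonds have to be made, C3-N8 and O9-C1, in `CC(=O)[C:3]#[N+:5][O-:9].C1COC([C:1]#[N:8])O1>>CC(=O)[c:3]1[n:5][o:9][c:1](C2OCCO2)[n:8]1`. The step drawn here, read from left to right, is a 1,3-dipolar cycloaddition of a nitrile oxide to a cyano group. In `CC(=O)[C:3]#[N+:5][O-:9]` the chain of C3, N5 and O9 carries a positive formal charge on N5 and a negative formal charge on O9, and C3 bears an acetyl group. In `C1COC([C:1]#[N:8])O1` a triple bond joins C1 and N8. C1 bears a saturated five-membered ring of three carbons and two oxygens, attached through the ring carbon that stands between the two oxygens, and N8 bears no substituent. The two ends of the dipole meet the two ends of the cyano group: its nitrogen N8 joins the carbon end C3, and its carbon C1 joins the oxygen end O9. C3-N5 and N8-C1 are each drawn triple on the reactant side and double in the product. The product `CC(=O)[c:3]1[n:5][o:9][c:1](C2OCCO2)[n:8]1` holds a new five-membered ring of C3, N5, O9, C1 and N8, with no formal charges left; C3 keeps the acetyl group on the ring, and C1 the saturated ring. Gas phase, electronic energies, barriers from the separated molecules; the geometries come from B3LYP-D3(BJ)/def2-SVP. 14.7 kcal/mol at M06-2X/def2-TZVP, 11.5 kcal/mol at ωB97M-V/def2-TZVP: this step's barrier moves by -3.2 kcal/mol between the two. Of its class 67 steps are computed alike: for them that move has a median of -2.9 kcal/mol, and eight of ten lie between -3.3 kcal/mol and -2.3 kcal/mol: this step lies inside that span. The ωB97M-V/def2-TZVP barrier of a next step computed alike is estimated from its M06-2X/def2-TZVP barrier by adding the class's median, and 0.6 kcal/mol is the allowance: of the steps counted, eight of ten or more bear that out. With nothing added this step's barriers at M06-2X/def2-TZVP and at ωB97M-V/def2-TZVP lie 3.2 kcal/mol apart; once the median is added the distance is 0.3 kcal/mol (the sum: 11.8 kcal/mol): within the allowance. This step is one of the 67 steps counted.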